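`C/[C:7](=[N:9]\c1ccoc1)[O:6][c:5]1ccccc1`

The bond to be made, C5-N9, and the bond to be broken, C5-O6, both stand in the reaction `C/[C:7](=[N:9]\c1ccoc1)[O:6][c:5]1ccccc1>>C[C:7]([N:9](c1ccoc1)[c:5]1ccccc1)=[O:6]`. The step drawn here, read from left to right, is a Chapman rearrangement.

The reactant, `C/[C:7](=[N:9]\c1ccoc1)[O:6][c:5]1ccccc1`, is an aryl imidate. The carbon C7 has three neighbours: the carbon of a methyl group, O6 by a single bond and N9 by a double bond. O6 links C7 to C5, and C5 is one carbon of a phenyl ring that bears no other substituent. N9 carries a furan ring of five atoms, four carbons and one oxygen. The ring carbon bonded to N9 has no bond of its own to the ring oxygen; one further ring carbon stands between them. Neither the reactant nor the product carries a formal charge, and the two are isomers: no atom is gained or lost, and every hydrogen stays on the carbon that bears it as drawn.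

The reacting atoms form an open chain in the reactant, running C5, O6, C7, N9. C5 and N9 are its two ends, and C5-N9 joins those ends. In the same step C5-O6 breaks, which parts O6 from the phenyl ring. Within the chain, O6-C7 rises to a double bond and C7-N9 drops to a single bond. The methyl group stays on C7 and the furan ring stays on N9.

The product, `C[C:7](=[O:6])[N:9]([c:5]1ccccc1)c1ccoc1`, is a tertiary amide. New in it are the phenyl ring on N9, which now bears three carbon substituents, and the carbonyl group of C7 and O6.

In this class one molecule passes through the saddle point; level, geometries and harmonic frequencies: B3LYP-D3(BJ)/def2-SVP, gas phase; both barriers count from the reactant at its lowest located minimum. Zero-point energy is what a molecule's vibrations keep at absolute zero; a barrier takes in its change from starting point to saddle point. The barrier goes from 41.9 kcal/mol in electronic energy to 40.2 kcal/mol with zero-point energy: by -1.7 kcal/mol. 127 reactions counted for the class: a median correction of -1.7 kcal/mol, four in five between -1.9 kcal/mol and -1.4 kcal/mol. A margin of 0.3 kcal/mol around the electronic barrier less 1.7 kcal/mol took in at least four in five of these reactions: keep it for a further reaction. Here: 41.9 kcal/mol less 1.7 kcal/mol leaves 40.2 kcal/mol, against 40.2 kcal/mol computed: 0.0 kcal/mol apart, inside the margin.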